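Which of these numbers is the barrier of this step, when one saddle point seems to carry so many?

Begin with the ring in which the bonds change, in `CC(=O)O/[CH:9]=[CH:4]/[CH:1]=[CH2:8].C[C:3](c1ccccc1)=[S:5]>>CC(=O)O[C@H:9]1[CH:4]=[CH:1][CH2:8][S:5][C@:3]1(C)c1ccccc1`: its six reacting atoms are C9, C4, C1, C8, S5 and C3. As drawn, from left to right, this step is a hetero-Diels-Alder reaction of a diene with a thiocarbonyl compound. C9 bears the acetoxy group, and C3 bears a methyl group and a phenyl group. Two bonds form, C9-C3 and C8-S5. C3-S5 drops to a single bond, C9-C4 drops to a single bond, C1-C8 drops to a single bond, and C4-C1 rises to a double bond. The transition state is exo, with phenyl as the reference group.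

So three questions are open. How high does this saddle point stand above the separated molecules? What becomes of that number with another kind of energy? And what becomes of it when the same geometries go to another level of theory?

We need one convention to start from: unless something else is named, an energy here is an electronic energy at ωB97M-V/def2-TZVP on geometries from B3LYP-D3(BJ)/def2-SVP in the gas phase and a barrier is counted from the separated molecules. For the bare electronic energy, the calculation finds a barrier that comes to 9.9 kcal/mol above the separated molecules, in electronic energy at ωB97M-V/def2-TZVP//B3LYP-D3(BJ)/def2-SVP in the gas phase.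

Now go through the kinds of energy, one at a time. Zero-point energy brings a barrier that comes to 11.3 kcal/mol above the separated molecules, in electronic energy with zero-point energy at ωB97M-V/def2-TZVP//B3LYP-D3(BJ)/def2-SVP in the gas phase. Enthalpy brings a barrier that comes to 10.6 kcal/mol above the separated molecules, in enthalpy at ωB97M-V/def2-TZVP//B3LYP-D3(BJ)/def2-SVP in the gas phase.

The quantity of activation that enters the rate constant of a step is the thermodynamic cost of going from the reactants to the saddle point. Here the computed value is a barrier that comes to 26.1 kcal/mol above the separated molecules, in free energy (harmonic, 1 atm) at ωB97M-V/def2-TZVP//B3LYP-D3(BJ)/def2-SVP in the gas phase. The treatment of the low modes is the next choice, and it brings a barrier that comes to 26.5 kcal/mol above the separated molecules, in free energy (low modes after Grimme, 1 atm) at ωB97M-V/def2-TZVP//B3LYP-D3(BJ)/def2-SVP in the gas phase. The standard state is the choice after that, which brings a barrier that comes to 24.2 kcal/mol above the separated molecules, in free energy (harmonic, 1 M) at ωB97M-V/def2-TZVP//B3LYP-D3(BJ)/def2-SVP in the gas phase. With both choices made, the saddle point stands at a barrier that comes to 24.6 kcal/mol above the separated molecules, in free energy (low modes after Grimme, 1 M) at ωB97M-V/def2-TZVP//B3LYP-D3(BJ)/def2-SVP in the gas phase.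

Next, leave the geometries alone and let the level of theory vary. On the geometries optimised at B3LYP-D3(BJ)/def2-SVP, the saddle point's and those of the minima on both sides, the barrier in electronic energy above the separated molecules in the gas phase comes to 3.2 kcal/mol at B3LYP-D3(BJ)/def2-SVP, 8.9 kcal/mol at M06-2X/def2-TZVP, 12.1 kcal/mol at ωB97X-D/def2-TZVP and 9.9 kcal/mol at ωB97M-V/def2-TZVP. Each of two levels can be set against the level of the geometries. From B3LYP-D3(BJ)/def2-SVP to M06-2X/def2-TZVP//B3LYP-D3(BJ)/def2-SVP the barrier, counted from the separated molecules, rises by 5.7 kcal/mol; both barriers are in electronic energy in the gas phase. Likewise, from B3LYP-D3(BJ)/def2-SVP to ωB97X-D/def2-TZVP//B3LYP-D3(BJ)/def2-SVP the barrier, counted from the separated molecules, rises by 8.9 kcal/mol; both barriers are in electronic energy in the gas phase.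

And where does the step lead? It leads to the six-membered ring of `CC(=O)O[C@H]1C=CCS[C@]1(C)c1ccccc1`.

The step shows a -22.5 kcal/mol reaction energy between the minima at the two ends of the path, in electronic energy at B3LYP-D3(BJ)/def2-SVP in the gas phase.

It also shows a -29.7 kcal/mol reaction energy between the minima at the two ends of the path, in electronic energy at ωB97M-V/def2-TZVP//B3LYP-D3(BJ)/def2-SVP in the gas phase.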